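Which groups sit on the reacting atoms of `Cl[C:9][CH2:6]c1cccnc1>>Cl/[CH:9]=[CH:6]/c1cccnc1`? Chlorine sits on C9. The neighbouring atom, C6, carries a pyridine ring and two hydrogens, one of them H6. The step drawn here, read from left to right, is a 1,2-shift of hydrogen in a singlet carbene.

What is the reactant? In `Cl[C:9][CH2:6]c1cccnc1`, C9 is the carbene carbon: it has two bonds as drawn, one to chlorine and one to C6, and it bears no hydrogen. C6 is a methylene carbon that links C9 to the ring. No atom in the molecule carries a formal charge.

What is the ring? It has six atoms, five carbons and one nitrogen. One ring carbon stands between the nitrogen and the carbon that holds the side chain, and the ring has no other substituent.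

Which bonds change? Three bonds do, and all of them lie between C6, C9 and H6. H6-C6 breaks, and H6-C9 forms, so H6 passes to the neighbouring carbon. C6-C9, a single bond in the reactant, rises to a double bond. The chlorine stays on C9, and the ring and the other hydrogen stay on C6. Reactant and product hold the same atoms.

What is new in the product? `Cl/[CH:9]=[CH:6]/c1cccnc1` is an alkene in which C9 now bears chlorine and the former H6, and C6 bears the ring and one hydrogen. Chlorine and the ring are drawn trans across the double bond.

Barriers from the reactant at its lowest located minimum, in electronic energy, in the gas phase, on geometries optimised at B3LYP-D3(BJ)/def2-SVP. 8.6 kcal/mol at B3LYP-D3(BJ)/def2-SVP, 8.0 kcal/mol at ωB97M-V/def2-TZVP: this step's barrier moves by -0.6 kcal/mol between the two. That move has a median of +0.8 kcal/mol in its class (117 steps computed alike) and runs from -0.7 kcal/mol to +2.2 kcal/mol in eight of ten: this step lies inside that span. Add the class's median to a barrier at B3LYP-D3(BJ)/def2-SVP: in eight of ten or more of these steps the sum lay within 1.5 kcal/mol of the barrier at ωB97M-V/def2-TZVP; on a next step of the class allow for as much. This step's own sum, 9.4 kcal/mol, misses its barrier at ωB97M-V/def2-TZVP by 1.4 kcal/mol: within the allowance; without the median added the miss is 0.6 kcal/mol; this step is itself among the 117 steps counted.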